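We begin with what the forecaster has in front of it: the structures, the list of bonds that change, and the question being asked. It has no length and no energy from the calculation. Let us draw what it draws. Partner A is `OC1C[CH2:8][N:6]1[OH:2]`, which bears O2, N6, C8 and H2, and partner B is `[CH2:7]=[NH:5]`, which bears N5 and C7. Partner A carries a four-membered ring made of N6, C8 and two further carbons. One of those carbons is bonded to N6 and bears a hydroxyl group, and N6 itself bears O2, which holds H2. Partner B is a double bond between C7 and N5. Across the two molecules, C7-C8 forms and N5-H2 forms, while C8-N6 breaks and O2-H2 breaks. N6-O2 rises to a double bond, and C7-N5 drops to a single bond. The reacting atoms O2, H2, N5, C7, C8 and N6 form a ring of six atoms at the transition state.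

What does somebody make of this with only the drawing to go on? The forecaster expected the opening of the four-membered ring to make the step easier than a cyclic transfer between partners without such a ring. It reasoned that the emerging nitrogen-oxygen double bond should help as well. The forecaster argued that breaking a carbon-nitrogen single bond should still have its price, and that arranging the six atoms in one ring would have a price too. From these opposing pulls it guessed a figure for the barrier. The forecaster expected the hydrogen transfer to be roughly midway between oxygen and nitrogen. It reasoned that H2 should stay somewhat further from N5 than from O2 because O2-H2 should be short and strong. The forecaster assumed an exothermic step, and it reasoned that this should pull the transition state toward the reactant side. The forecaster argued that the carbon-nitrogen cleavage should keep it from being very early. The forecaster concluded that the transition state should be central.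

Now we turn to the calculation. Our convention for the board: energies are given in electronic energy at ωB97M-V/def2-TZVP//B3LYP-D3(BJ)/def2-SVP in the gas phase, unless something else is named, and a barrier is counted from the complex of the two partners. We take the two ends of the path first, where the calculation places a -12.1 kcal/mol reaction energy in electronic energy between the minima at the two ends of the path at ωB97M-V/def2-TZVP//B3LYP-D3(BJ)/def2-SVP in the gas phase. Between those ends lies the saddle point, and we split its energy into the cost of reshaping each partner and the attraction between them. The 96.2 kcal/mol of electronic energy to distort partner A, the 4.1 kcal/mol of electronic energy to distort partner B and the electronic interaction energy of -61.5 kcal/mol between them add up to the barrier of 38.8 kcal/mol in electronic energy above the separated molecules at B3LYP-D3(BJ)/def2-SVP in the gas phase. For the climb itself, the figure for this step is a barrier of 59.7 kcal/mol in electronic energy above the complex of the two partners at ωB97M-V/def2-TZVP//B3LYP-D3(BJ)/def2-SVP in the gas phase. The blind forecast of 28.0 kcal/mol for the barrier in electronic energy above the complex of the two partners at ωB97M-V/def2-TZVP//B3LYP-D3(BJ)/def2-SVP in the gas phase came out 31.7 kcal/mol too low.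

Now we go to the atoms, and the terms come with them: by bond order is meant the Wiberg bond order in the IAO basis, by charge the IAO charge, at B3LYP-D3(BJ)/def2-SVP. Which way does charge travel between the partners? Partner A has taken up 0.21 e of charge at the transition state, and partner B has given up 0.21 e of charge at the transition state. On the orbital side, the gap from the HOMO of partner B to the LUMO of partner A at B3LYP-D3(BJ)/def2-SVP, 8.4 eV, is larger than the gap from the HOMO of partner A to the LUMO of partner B at B3LYP-D3(BJ)/def2-SVP, 6.2 eV. At the carbon that loses its ring bond, we have C8 with a charge of -0.13 e at the reactant end of the path and then C8 with a charge of -0.30 e at the transition state.

Next comes the hydrogen in transit. H2 begins on O2, and the computed path has O2-H2 at 0.99 Å at the reactant end of the path and then O2-H2 at 1.43 Å at the transition state. The forecast of 1.14 Å for O2-H2 came out 0.29 Å too short. For the bond that receives H2, we go to the other end of the path and step back along it: N5-H2 at 1.02 Å at the product end of the path, and then N5-H2 at 1.11 Å at the transition state. On this nitrogen side, the forecast of 1.32 Å for N5-H2 came out 0.21 Å too long.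

The heavy atoms remain. For the ring bond we have C8-N6 at 1.48 Å at the reactant end of the path and then C8-N6 at 2.05 Å at the transition state. For the new carbon-carbon bond the optimised structures give C7-C8 at 1.55 Å at the product end of the path and, stepping back again, C7-C8 at 2.51 Å at the transition state.

How far has each bond come, then? N5-H2 stands at 65% of its change in bond order, and O2-H2 stands at 68% of its change in bond order. C8-N6 stands at 42% of its change in bond order, and C7-C8 stands at 23% of its change in bond order. The four forming and breaking bonds have made 49% of their change in bond order on average, and the step has a synchronicity of 0.77 at the transition state. The blind forecast that the transition state would be central holds: this is a central transition state.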